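The starting material is a five-membered ring with one nitrogen that carries a hydrogen, and a hydroxyl group on a ring carbon one position removed from that nitrogen. The whole change is drawn as `c1c[nH:1][cH:3][c:7]1[OH:5]>>C1=[C-:7][C@H:3]([OH:5])[NH:1][CH+]1`. The hydroxyl group hops to the neighbouring ring carbon: O5-C3 forms and O5-C7 breaks. The product is drawn with a carbanion and a carbocation in the ring.

In e, and in the order reactant end of the path, transition state, product end, the labelled atoms bear these IAO charges, at B3LYP-D3(BJ)/def2-SVP: O5 -0.47, -0.45, -0.52; C7 0.16, -0.26, -0.30; C3 -0.16, 0.15, 0.18; N1 -0.21, -0.28, -0.25. C7 is the ring carbon that holds the hydroxyl group at the start and is drawn as the carbanion in the product; the largest shift toward negative charge among the labelled atoms on the way to the transition state is C7's: 0.42 e. C3 is the ring carbon between C7 and the nitrogen N1, and it receives the oxygen; on the way to the transition state C3 has become more positive by 0.31 e: the largest such shift among the labelled atoms. Most of the shift in charge on the labelled atoms is done by the transition state.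

The Wiberg bond orders (IAO basis, at B3LYP-D3(BJ)/def2-SVP) of the bonds that change, again at the reactant end of the path, the transition state and the product end: O5-C3 0.07, 0.56, 1.00; O5-C7 1.05, 0.61, 0.05; C7-C3 1.48, 1.05, 1.07; C3-N1 1.19, 1.25, 0.87. At the transition state O5, C7 and C3 make up a three-membered ring, with the oxygen bridging the two carbons. A synchronicity of 1 would mean that the bonds that form or break (O5-C3 and O5-C7) have all gone through the same share of their change in bond order at the transition state; it is 0.92, and the bonds that only change their order are not counted in it. The Wiberg orders of an atom's own changing bonds, summed at the reactant end of the path, then at the transition state, then at the product end: C7 (O5-C7 and C7-C3): 2.53, 1.66, 1.12, with a value at the transition state that is neither its lowest nor its highest by as much as 0.10; C3 (O5-C3, C7-C3 and C3-N1): 2.74, 2.86, 2.94, with a value at the transition state that is neither its lowest nor its highest by as much as 0.10. For this hop of the hydroxyl group from C7 to C3 the calculation gives a barrier in electronic energy above the minimum at the reactant end of the path at ωB97M-V/def2-TZVP//B3LYP-D3(BJ)/def2-SVP in the gas phase that comes to 90.9 kcal/mol.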